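Start with the ring in which the bonds change, and read it off the reaction as drawn: `c1csc([C:1]#[N+:2][O-:8])c1.C[CH:4]=[O:6]>>C[C@H:4]1[O:8][N:2]=[C:1](c2cccs2)[O:6]1`. At the saddle point the reacting atoms form a ring of five atoms: C1, N2, O8, C4 and O6. As drawn, from left to right, this step is a 1,3-dipolar cycloaddition of a nitrile oxide to a carbonyl group. What must happen to these atoms? You can read that off the two sides. C1-O6 forms, joining the carbon that carries the thiophene ring to the carbonyl oxygen. O8-C4 forms, joining the negatively charged oxygen to the carbonyl carbon, the one with the methyl group. O6-C4 drops to a single bond. C1-N2 is drawn triple on the left and double on the right.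

Where do the structures come from? The saddle point and the minima on both sides were optimised at B3LYP-D3(BJ)/def2-SVP, and every other level you meet is a single point on those geometries. Energies are given in electronic energy at B3LYP-D3(BJ)/def2-SVP in the gas phase and a barrier is counted from the separated molecules, unless something else is named. Two questions are open. How high is the barrier at each level? And how far does the number differ from one level to another? Take the shifts first, one level at a time.

What does the dispersion term do? At B3LYP-D3(BJ)/def2-SVP, in electronic energy, the D3(BJ) dispersion term lowers the barrier, counted from the separated molecules, by 5.1 kcal/mol. Now the basis set changes. Set against B3LYP-D3(BJ)/def2-SVP, B3LYP-D3(BJ)/def2-TZVP//B3LYP-D3(BJ)/def2-SVP raises the barrier, counted from the separated molecules, by 2.3 kcal/mol; both barriers are in electronic energy in the gas phase. Next, another functional enters, with the basis set you began with. Set against B3LYP-D3(BJ)/def2-SVP, PBE0-D3(BJ)/def2-SVP//B3LYP-D3(BJ)/def2-SVP moves the barrier, counted from the separated molecules, by 0.6 kcal/mol: the two values count as about the same; both barriers are in electronic energy in the gas phase. The same functional with the other basis set comes next. Set against B3LYP-D3(BJ)/def2-SVP, PBE0-D3(BJ)/def2-TZVP//B3LYP-D3(BJ)/def2-SVP raises the barrier, counted from the separated molecules, by 2.0 kcal/mol; both barriers are in electronic energy in the gas phase. The last level has a functional of its own. Set against B3LYP-D3(BJ)/def2-SVP, ωB97M-V/def2-TZVP//B3LYP-D3(BJ)/def2-SVP raises the barrier, counted from the separated molecules, by 1.6 kcal/mol; both barriers are in electronic energy in the gas phase.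

Now the barriers themselves, in the same order of levels. Keeping the structures of the saddle point and of the minima on both sides as B3LYP-D3(BJ)/def2-SVP gave them, the barrier in electronic energy above the separated molecules in the gas phase is 10.0 kcal/mol at B3LYP-D3(BJ)/def2-SVP, 15.1 kcal/mol at B3LYP/def2-SVP, 12.3 kcal/mol at B3LYP-D3(BJ)/def2-TZVP, 10.6 kcal/mol at PBE0-D3(BJ)/def2-SVP, 12.0 kcal/mol at PBE0-D3(BJ)/def2-TZVP and 11.6 kcal/mol at ωB97M-V/def2-TZVP.

And the energy of the whole step, in that order again? The calculation puts the step at a reaction energy of -33.5 kcal/mol at B3LYP-D3(BJ)/def2-SVP in the gas phase, in electronic energy, between the separate, relaxed molecules of the two sides. Next stands a reaction energy of -29.0 kcal/mol at B3LYP/def2-SVP//B3LYP-D3(BJ)/def2-SVP in the gas phase, in electronic energy, between the separate, relaxed molecules of the two sides. Then comes a reaction energy of -29.9 kcal/mol at B3LYP-D3(BJ)/def2-TZVP//B3LYP-D3(BJ)/def2-SVP in the gas phase, in electronic energy, between the separate, relaxed molecules of the two sides. After it you have a reaction energy of -39.3 kcal/mol at PBE0-D3(BJ)/def2-SVP//B3LYP-D3(BJ)/def2-SVP in the gas phase, in electronic energy, between the separate, relaxed molecules of the two sides. Next in line is a reaction energy of -37.8 kcal/mol at PBE0-D3(BJ)/def2-TZVP//B3LYP-D3(BJ)/def2-SVP in the gas phase, in electronic energy, between the separate, relaxed molecules of the two sides. The last value is a reaction energy of -41.7 kcal/mol at ωB97M-V/def2-TZVP//B3LYP-D3(BJ)/def2-SVP in the gas phase, in electronic energy, between the separate, relaxed molecules of the two sides.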